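Which bonds change in the step `C[Si](C)(C)O[C:3]1=[CH:11][CH2:5][CH:9]=[C:7](C)[CH2:4]1>>C[Si](C)(C)O[c:3]1[cH:11][cH:5][cH:9][c:7](C)[cH:4]1.[H][H]`, and how high is its barrier? The reactant `C[C:7]1=[CH:9][CH2:5][CH:11]=[C:3](O[Si](C)(C)C)[CH2:4]1` is a six-membered carbon ring with two substituents, a trimethylsilyloxy group and a methyl group. The trimethylsilyloxy group sits on C3 and the methyl group on C7, and these two ring carbons flank C4, one of the two methylene carbons of the ring. The other methylene carbon, C5, lies three bonds from C4 along either path round the ring, and its neighbours C9 and C11 each bear one hydrogen and no substituent. C3 is doubly bonded to C11, and C7 is doubly bonded to C9. The step drawn here, read from left to right, is a loss of dihydrogen from a cyclohexa-1,4-diene to an arene.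

The two hydrogens that are lost are H5 on C5 and H4 on C4, and each of these carbons keeps its other hydrogen. The bonds H5-C5 and C4-H4 break, and the H5-H4 bond forms, joining one hydrogen from each methylene carbon in a single new molecule. The ring bonds change in the same step. C5-C9, C5-C11, C7-C4 and C4-C3 are single bonds as drawn in the reactant, and each gains double-bond character. C9-C7 and C3-C11 are double bonds as drawn in the reactant, and each becomes a bond of the arene ring. The bond from C3 to the oxygen of the trimethylsilyloxy group and the bond from C7 to the methyl group stand on neither list of changes. What is new in the product `C[c:7]1[cH:9][cH:5][cH:11][c:3](O[Si](C)(C)C)[cH:4]1` is the benzene ring, in which C4 and C5 each bear one hydrogen; the other product is `[H][H]`.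

In this class one molecule passes through the saddle point; level, geometries and harmonic frequencies: B3LYP-D3(BJ)/def2-SVP; an ideal gas, 298.15 K, 1 atm; barriers count from the reactant at its lowest located minimum. Added here are the changes in zero-point energy and thermal enthalpy and the entropy term, which is minus the temperature times the change in entropy. This reaction's barrier: 48.7 kcal/mol in electronic energy, 44.1 kcal/mol in free energy; the correction is -4.6 kcal/mol. In the 74 reactions counted for this class the median correction is -4.0 kcal/mol, four in five from -4.3 kcal/mol to -3.5 kcal/mol; here it lies under that range. Taking 4.0 kcal/mol off the electronic barrier of each of these reactions gave the one in free energy to within 0.5 kcal/mol in at least four cases in five: the margin to keep. 48.7 kcal/mol less 4.0 kcal/mol leaves 44.7 kcal/mol; computed: 44.1 kcal/mol; the gap, 0.6 kcal/mol, lies outside the margin.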